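Student: This one step seems to have several barriers, so which number do I quote, and what does each one count?

Tutor: Let us begin at boron. Two bonds change there in `c1cc([C:9]2=[CH:3][C@@H:1]([B:5]3OCCO3)[CH:7]=[CH:4]2)ccn1>>c1cc([C:9]2=[CH:4][C@H:7]([B:5]3OCCO3)[CH:1]=[CH:3]2)ccn1`: B5-C7 forms and B5-C1 breaks. C1 and C7 are directly bonded to each other, so boron passes to the neighbouring ring carbon. The boron group stands on a five-membered ring of carbon atoms, and that ring carries a six-membered ring with one nitrogen. Now read around the ring as drawn. C1-C3 rises to a double bond and C4-C9 rises to a double bond. C7-C4 drops to a single bond and C9-C3 drops to a single bond.

As drawn, from left to right, this step is a [1,5]-sigmatropic shift of a boryl group around a cyclopentadiene ring. The two sides of this step are mirror images of one molecule, which a drawing without stereo marks does not show: the step is degenerate.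

So there are three things to ask. How high is the saddle point between these two sides? What happens to that height as we go from one kind of energy to the next? And from which point is it counted?

We need a convention for the answers: energies are given in electronic energy at ωB97M-V/def2-TZVP//B3LYP-D3(BJ)/def2-SVP in the gas phase and a barrier is counted from the reactant at its lowest located minimum, unless something else is named. Take the bare electronic energy to begin with: the calculation gives a barrier of 13.4 kcal/mol above the reactant at its lowest located minimum, in electronic energy at ωB97M-V/def2-TZVP//B3LYP-D3(BJ)/def2-SVP in the gas phase.

Now we add terms, one at a time, to the same two structures. Zero-point energy is the vibrational energy that a molecule keeps even in its lowest vibrational state. With that term included, the step has a barrier of 12.8 kcal/mol above the reactant at its lowest located minimum, in electronic energy with zero-point energy at ωB97M-V/def2-TZVP//B3LYP-D3(BJ)/def2-SVP in the gas phase.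

The next kind is enthalpy, and the step then shows a barrier of 12.3 kcal/mol above the reactant at its lowest located minimum, in enthalpy at ωB97M-V/def2-TZVP//B3LYP-D3(BJ)/def2-SVP in the gas phase.

Free energy comes after that, with every vibration treated as harmonic: here the calculation finds a barrier of 14.4 kcal/mol above the reactant at its lowest located minimum, in free energy (harmonic, 1 atm) at ωB97M-V/def2-TZVP//B3LYP-D3(BJ)/def2-SVP in the gas phase. Treat the low modes after Grimme and the step has a barrier of 13.5 kcal/mol above the reactant at its lowest located minimum, in free energy (low modes after Grimme, 1 atm) at ωB97M-V/def2-TZVP//B3LYP-D3(BJ)/def2-SVP in the gas phase.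

The standard state is the last thing to change on this line. The harmonic treatment then yields a barrier of 14.4 kcal/mol above the reactant at its lowest located minimum, in free energy (harmonic, 1 M) at ωB97M-V/def2-TZVP//B3LYP-D3(BJ)/def2-SVP in the gas phase. The Grimme treatment then yields a barrier of 13.5 kcal/mol above the reactant at its lowest located minimum, in free energy (low modes after Grimme, 1 M) at ωB97M-V/def2-TZVP//B3LYP-D3(BJ)/def2-SVP in the gas phase.

Student: And the starting point of the count?

Tutor: Up to now, every value has started from the reactant at its lowest located minimum. The end of the path on the reactant side is a minimum too, and it serves as a starting point of its own. Counted from there, the saddle point stands at a barrier of 13.4 kcal/mol above the minimum at the reactant end of the path, in electronic energy at ωB97M-V/def2-TZVP//B3LYP-D3(BJ)/def2-SVP in the gas phase.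

Student: Where does the step lead?

Tutor: Look at the two ends of the path. The step shows a reaction energy of 0.1 kcal/mol between the minima at the two ends of the path, in electronic energy at ωB97M-V/def2-TZVP//B3LYP-D3(BJ)/def2-SVP in the gas phase. The path shows a reaction energy of 0.1 kcal/mol between the minima at the two ends of the path, in electronic energy at B3LYP-D3(BJ)/def2-SVP in the gas phase.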